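The forecaster had only the drawn structures, the list of bonds that change and the method to be used. It saw no geometry, no energy and no bond order. What the drawing shows is this. The starting material `C=[C:6]1C[CH:1]1[NH:4][C:2](C)=O` is a three-membered carbon ring that carries an exocyclic methylene group on C6 and an acetamide nitrogen, N4, on the neighbouring ring carbon C1. The product `[H]/[N:4]=[CH:1]/C[C:6](=C)[C:2](C)=O` is an open chain. To get there, the acetyl carbon C2 has to let go of N4 and attach itself to C6. In terms of bonds, C2-N4 breaks, C6-C1 breaks and C2-C6 forms. N4 keeps its hydrogen and is drawn as an imine nitrogen at the end, so C1-N4 rises to a double bond. The four reacting atoms C1, N4, C2 and C6 make up a ring of four atoms at the transition state.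

From this the forecaster reasoned that the acetyl group would migrate from nitrogen to carbon in one continuous motion. It expected the cost of breaking two single bonds against making one to be offset in part by the opening of the small ring. The forecaster argued that the amide bond would resist cleavage, and that the new imine would pay some of that back. It also thought that bringing C2 across to C6 inside so small a ring would be awkward. Weighing these, the forecaster expected a barrier that would be costly but still within reach. For the geometry, the forecaster reasoned that C2-N4 should have to loosen to let the acetyl group swing over. It expected C6-C1 to be stretched further than C2-N4, since the ring bond should be the easier one to give up. With the new bond still long and both old bonds partly intact, the forecaster pictured a transition state that would lie in the middle of the path.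

Now to the computed result, geometry to begin with. In the calculation the path runs in one stage, and the saddle point has a single imaginary frequency of 811i cm-1. The ring bond starts from a C6-C1 distance of 1.48 Å at the reactant end of the path, and the optimised saddle point shows a C6-C1 distance of 1.72 Å at the transition state. On this bond, the forecast of 2.10 Å for C6-C1 was 0.38 Å too long. The amide bond starts from a C2-N4 distance of 1.38 Å at the reactant end of the path and stands at a C2-N4 distance of 1.60 Å at the transition state. The forecast of 1.90 Å for C2-N4 was 0.30 Å too long. The new bond has a C2-C6 distance of 1.87 Å, on the way to a C2-C6 distance of 1.51 Å at the product end of the path.

How far has each bond come? A word on definitions is needed here: charges are IAO charges and bond orders are Wiberg bond orders in the IAO basis, at B3LYP-D3(BJ)/def2-SVP. By that measure C2-C6 has covered 51% of the way to its product bond order at the transition state, C6-C1 has covered 47% of the way to its product bond order and C2-N4 has covered 38% of the way to its product bond order. Over the set, on average the three forming and breaking bonds stand at 45% of their change in bond order, and the analysis returns a synchronicity of 0.92 at the transition state. The bond from C1 to nitrogen shows a C1-N4 bond order of 1.20 at the transition state. As to where the saddle point lies on the path, the blind forecast that the transition state would be central holds: this is a central transition state.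

The charges on the four atoms can be read in pairs. The calculation has C1 with a charge of -0.04 e at the reactant end of the path and C1 with a charge of 0.12 e at the transition state. For the nitrogen it is N4 with a charge of -0.34 e at the reactant end of the path and N4 with a charge of -0.44 e at the transition state.

That leaves the energies, and their convention comes with them: the level is M06-2X/def2-TZVP//B3LYP-D3(BJ)/def2-SVP in the gas phase and the energies are given in electronic energy, unless something else is named; a barrier is counted from the minimum at the reactant end of the path. Between the two ends the calculation finds a -5.9 kcal/mol reaction energy in electronic energy between the minima at the two ends of the path at M06-2X/def2-TZVP//B3LYP-D3(BJ)/def2-SVP in the gas phase. The climb to the saddle point comes out as a barrier of 69.1 kcal/mol in electronic energy above the minimum at the reactant end of the path at M06-2X/def2-TZVP//B3LYP-D3(BJ)/def2-SVP in the gas phase. For this height, the blind forecast of 41.0 kcal/mol for the barrier in electronic energy above the minimum at the reactant end of the path at M06-2X/def2-TZVP//B3LYP-D3(BJ)/def2-SVP in the gas phase was 28.1 kcal/mol too low.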